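The ring of the reacting atoms at the saddle point of `CC(=O)[CH:5]=[N+:3]=[N-:6].C[C:9](C1CC1)=[CH2:2]>>CC(=O)[C@@H:5]1[N:3]=[N:6][CH2:2][C@@:9]1(C)C1CC1` has five members: C5, N3, N6, C2 and C9. The step drawn here, read from left to right, is a 1,3-dipolar cycloaddition of a diazo compound to an alkene. The diazo compound is `CC(=O)[CH:5]=[N+:3]=[N-:6]`. Its chain of three atoms runs from carbon C5 through nitrogen N3 to nitrogen N6. C5 carries one hydrogen and an acetyl group, whose carbonyl carbon is bonded directly to C5. N3 bears a formal positive charge and N6 a formal negative charge, and the chain as drawn has a double bond C5-N3 and a double bond N3-N6. The alkene is `C[C:9](C1CC1)=[CH2:2]`. Its double bond C9-C2 joins two unlike ends: C2 is a methylene end with two hydrogens, and C9 carries a methyl group and a cyclopropyl group and has no hydrogen of its own. The cyclopropyl group is attached to C9 through one of its carbons, and none of its bonds changes. Two new bonds connect the two molecules. C5-C9 forms between the carbon of the diazo compound and the substituted carbon of the alkene. N6-C2 forms between the negatively charged end nitrogen and the methylene end. In the same step, C5-N3 drops to a single bond and C9-C2 drops to a single bond. N3-N6 is drawn as a double bond on both sides of the arrow. The product, `CC(=O)[C@@H:5]1[N:3]=[N:6][CH2:2][C@@:9]1(C)C1CC1`, holds a new ring of three carbons and two nitrogens, a pyrazoline, with the nitrogen-nitrogen double bond inside it and no formal charge. C5 now bears the acetyl group and one hydrogen, C9 bears the methyl and cyclopropyl groups, and C2 is a methylene group between N6 and C9; C5 and C9 are stereocentres with the configurations drawn. Counted from the separated molecules; in this class two molecules meet at the saddle point; all at B3LYP-D3(BJ)/def2-SVP, geometries and harmonic frequencies too, as ideal gases at 298.15 K and 1 atm each. A Gibbs free energy of activation adds to the electronic barrier the changes in zero-point energy, thermal enthalpy and, times minus the temperature, entropy. 16.5 kcal/mol in electronic energy, 32.3 kcal/mol in free energy: a correction of +15.8 kcal/mol. Two molecules become one unit at the saddle point, so free motion turns into vibration: the entropy term alone comes to +15.1 kcal/mol. Over 641 counted reactions of the class: a median of +14.4 kcal/mol, +13.4 kcal/mol to +15.5 kcal/mol for four in five; here it lies over that range. For a further reaction of the class: its electronic barrier plus 14.4 kcal/mol, margin 1.1 kcal/mol: enough in at least four of five counted reactions. Here: 16.5 kcal/mol plus 14.4 kcal/mol makes 30.9 kcal/mol, against 32.3 kcal/mol computed: 1.4 kcal/mol apart, outside the margin.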